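Start with what the drawing allows, and no more. The reaction is `O=C1CC[N+:6](=[CH2:5])[N-:9]1.C[C:4]#[C:1]c1ccc(Cl)cc1>>C[C:4]1=[C:1](c2ccc(Cl)cc2)[CH2:5][N:6]2CCC(=O)[N:9]21`. On the alkyne, C1 carries the 4-chlorophenyl ring and C4 carries a methyl group. On the other molecule, `[CH2:5]=[N+:6]1CCC(=O)[N-:9]1`, C5 is a methylene end bound to N6, and N9 sits in the ring beside the carbonyl carbon. Two bonds form, C5-C1 and N9-C4. The second reaction changes one thing: its alkyne is `C[C:4]#[C:1]c1c(F)c(F)c(F)c(F)c1F`, with a pentafluorophenyl ring on C1. The varied group stands on an atom that gains a bond, and two of its fluorines sit on the ring carbons next to the one bound to C1.

What could be said before any calculation? The forecaster reasoned that the five fluorines would bring the alkyne's empty orbital down. A lower empty orbital should strengthen charge transfer from the nucleophilic partner. The fluorinated ring should also hold the negative character expected on C1. The forecaster thought the two nearby fluorines would get in the way of C5 and twist the ring. It argued that a tighter starting complex would add to a barrier counted from that complex. The forecaster judged that the electronic gain would outweigh these penalties. The forecaster concluded that the pentafluorophenyl member would have the lower barrier, and it guessed the size of the gap as well.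

What follows is electronic energy at ωB97M-V/def2-TZVP on geometries from B3LYP-D3(BJ)/def2-SVP in the gas phase, with each barrier counted from the complex of the two partners, wherever nothing else is named. The blind forecast that the pentafluorophenyl member would have the lower barrier holds: the barrier in electronic energy above the complex of the two partners at ωB97M-V/def2-TZVP//B3LYP-D3(BJ)/def2-SVP in the gas phase for the 4-chlorophenyl member, 20.0 kcal/mol, is higher than that for the pentafluorophenyl member, 17.5 kcal/mol. As for the size of the gap, the blind forecast of 2.0 kcal/mol for the gap by which the pentafluorophenyl member would lie below the other, both barriers taken in electronic energy above the complex of the two partners at ωB97M-V/def2-TZVP//B3LYP-D3(BJ)/def2-SVP in the gas phase, came out 0.5 kcal/mol too small, which counts as a hit. Stated from one member to the other, the barrier in electronic energy above the complex of the two partners at ωB97M-V/def2-TZVP//B3LYP-D3(BJ)/def2-SVP in the gas phase of the 4-chlorophenyl member lies 2.5 kcal/mol above that of the pentafluorophenyl member.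

A gap in barriers leaves open what happens at each transition state, and that has to be asked separately. The bond orders are of Wiberg's kind, in the IAO basis, at B3LYP-D3(BJ)/def2-SVP. The varied group stands on C1. The bond to ask about is C5-C1, and beside it N9-C4. How far has each come in each member? The two members are about the same in the mean share of their change in bond order that the two forming bonds have made, the share of its change in bond order that C5-C1 has made and the share of its change in bond order that N9-C4 has made, all at the transition state. Where on the path does the saddle point stand? The transition state is early in both members. How evenly do the two bonds change? The synchronicity at the transition state of the pentafluorophenyl member, 0.89, is larger than that at the transition state of the 4-chlorophenyl member, 0.82.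

Where does each step end, at `CC1=C(c2ccc(Cl)cc2)CN2CCC(=O)N12` and at `CC1=C(c2c(F)c(F)c(F)c(F)c2F)CN2CCC(=O)N12`? The reaction energy in electronic energy between the minima at the two ends of the path at ωB97M-V/def2-TZVP//B3LYP-D3(BJ)/def2-SVP in the gas phase for the 4-chlorophenyl member, -48.1 kcal/mol, is higher than that for the pentafluorophenyl member, -50.7 kcal/mol.

One question remains: how do the barriers read on the level that supplied the geometries? The 4-chlorophenyl member comes to a 17.7 kcal/mol barrier in electronic energy above the complex of the two partners at B3LYP-D3(BJ)/def2-SVP in the gas phase for the 4-chlorophenyl member. The pentafluorophenyl member comes to a 16.2 kcal/mol barrier in electronic energy above the complex of the two partners at B3LYP-D3(BJ)/def2-SVP in the gas phase for the pentafluorophenyl member.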